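`Clc1ccccc1[C:8]#[N+:7][O-:4].C[C:3]#[C:1]CO`

C8, the carbon of the nitrile oxide, bears an ortho-chlorophenyl ring and is joined to N7, which is joined to O4. N7 carries a formal positive charge and O4 a formal negative charge. On the alkyne, C3 bears a methyl group and C1 a hydroxymethyl group. The step as drawn is `Clc1ccccc1[C:8]#[N+:7][O-:4].C[C:3]#[C:1]CO>>C[c:3]1[c:8](-c2ccccc2Cl)[n:7][o:4][c:1]1CO`. The step drawn here, read from left to right, is a 1,3-dipolar cycloaddition of a nitrile oxide to an alkyne. Two bonds form, C8-C3 and O4-C1, and a ring of five atoms closes.

From these structures the forecaster reasoned that the substituents would have a limited electronic influence. The ortho-chlorophenyl ring was expected to conjugate with the dipole and to stabilise the reactant slightly. The methyl and hydroxymethyl groups were expected neither to activate nor to deactivate the triple bond strongly. An alkyne substituted at both ends should have a barrier a little above that of the simplest nitrile oxide-alkyne pairs. Turning two pi bonds into two sigma bonds and forming an aromatic ring should make the step downhill. The forecaster thought that lost conjugation between the aryl ring and the dipole would trim this only slightly.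

The setting, unless another is named: electronic energy, ωB97M-V/def2-TZVP//B3LYP-D3(BJ)/def2-SVP, the gas phase, with a barrier measured from the separated molecules. The climb to the saddle point comes out as a 13.1 kcal/mol barrier at ωB97M-V/def2-TZVP//B3LYP-D3(BJ)/def2-SVP in the gas phase, in electronic energy, above the separated molecules. The blind forecast of 14.0 kcal/mol for the barrier in electronic energy above the separated molecules at ωB97M-V/def2-TZVP//B3LYP-D3(BJ)/def2-SVP in the gas phase came out 0.9 kcal/mol too high, which counts as a hit.

The separated molecules are one possible zero. The two partners also form a complex at the reactant end of the path. The calculation gives a second number for the same saddle point, a 21.5 kcal/mol barrier at ωB97M-V/def2-TZVP//B3LYP-D3(BJ)/def2-SVP in the gas phase, in electronic energy, above the complex of the two partners. The distance between the two zeros can also be read at the level of the geometries. Counted from the complex of the two partners the barrier in electronic energy at B3LYP-D3(BJ)/def2-SVP in the gas phase is 11.4 kcal/mol higher than counted from the separated molecules. Keep basis-set superposition in mind: with a double-zeta basis, partners that sit close use each other's basis functions, so the complex and the saddle point both come out a few kcal/mol too low relative to the separated molecules.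

The next variable is the level of theory. Keeping the structures of the saddle point and of the minima on both sides as B3LYP-D3(BJ)/def2-SVP gave them, the barrier in electronic energy above the separated molecules in the gas phase is 7.9 kcal/mol at B3LYP-D3(BJ)/def2-SVP, 15.4 kcal/mol at B3LYP/6-31G(d), 6.6 kcal/mol at B3LYP-D3(BJ)/6-31G(d), 16.6 kcal/mol at M06-2X/def2-TZVP and 13.1 kcal/mol at ωB97M-V/def2-TZVP. Set against the geometry's own level, from B3LYP-D3(BJ)/def2-SVP to B3LYP/6-31G(d)//B3LYP-D3(BJ)/def2-SVP the barrier, counted from the separated molecules, rises by 7.5 kcal/mol; both barriers are in electronic energy in the gas phase. In the same comparison, from B3LYP-D3(BJ)/def2-SVP to M06-2X/def2-TZVP//B3LYP-D3(BJ)/def2-SVP the barrier, counted from the separated molecules, rises by 8.7 kcal/mol; both barriers are in electronic energy in the gas phase. For the third pairing, from B3LYP-D3(BJ)/def2-SVP to B3LYP-D3(BJ)/6-31G(d)//B3LYP-D3(BJ)/def2-SVP the barrier, counted from the separated molecules, falls by 1.3 kcal/mol; both barriers are in electronic energy in the gas phase.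

Continuum solvent comes last. The barrier, counted from the separated molecules, rises by 2.6 kcal/mol on the way from the gas phase into a conductor-like polarizable continuum model of acetonitrile, at B3LYP-D3(BJ)/def2-SVP, in electronic energy, and the barrier, counted from the separated molecules, rises by 3.1 kcal/mol on the way from the gas phase into the SMD (solvation model based on density) continuum model of acetonitrile, at B3LYP-D3(BJ)/def2-SVP, in electronic energy. The two models are then applied to a second solvent. The barrier, counted from the separated molecules, rises by 1.5 kcal/mol on the way from the gas phase into a conductor-like polarizable continuum model of toluene, at B3LYP-D3(BJ)/def2-SVP, in electronic energy, and the barrier, counted from the separated molecules, rises by 2.6 kcal/mol on the way from the gas phase into the SMD (solvation model based on density) continuum model of toluene, at B3LYP-D3(BJ)/def2-SVP, in electronic energy.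

Where the step leads is the last question. The step has a reaction energy of -74.3 kcal/mol at ωB97M-V/def2-TZVP//B3LYP-D3(BJ)/def2-SVP in the gas phase, in electronic energy, between the minima at the two ends of the path. The same step shows a reaction energy of -66.8 kcal/mol at B3LYP-D3(BJ)/def2-SVP in the gas phase, in electronic energy, between the minima at the two ends of the path. The step also shows a reaction energy of -82.4 kcal/mol at ωB97M-V/def2-TZVP//B3LYP-D3(BJ)/def2-SVP in the gas phase, in electronic energy, between the separate, relaxed molecules of the two sides. The blind forecast of -62.0 kcal/mol for the reaction energy in electronic energy between the separate, relaxed molecules of the two sides at ωB97M-V/def2-TZVP//B3LYP-D3(BJ)/def2-SVP in the gas phase came out 20.4 kcal/mol too high.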